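`CO[C:9](=[CH2:8])[O:3][CH2:1][C:7](c1ccc(Br)cc1)=[CH2:4]`

Six atoms make up the ring in which the bonds change: C9, O3, C1, C7, C4 and C8, and at the transition state this ring is a boat. In the reactant `[CH2:8]=[C:9](OC)[O:3][CH2:1][C:7](=[CH2:4])c1ccc(Br)cc1`, C9 carries the methoxy group and a double bond to C8, O3 joins C9 to C1, and C7 carries the bromophenyl group and a double bond to C4. On the way to the product `[CH2:1]=[C:7]([CH2:4][CH2:8][C:9](=[O:3])OC)c1ccc(Br)cc1`, C8-C4 forms and O3-C1 breaks; C9-O3 rises to a double bond, C1-C7 rises to a double bond, C8-C9 drops to a single bond and C7-C4 drops to a single bond. The step drawn here, read from left to right, is a Claisen-type [3,3]-sigmatropic rearrangement of an allyl vinyl or allyl aryl ether, sulfide or amine. How high is the saddle point of this step, and what becomes of that height when the kind of energy changes? From which point is it counted? Unless something else is named, an energy here is an electronic energy at ωB97M-V/def2-TZVP on geometries from B3LYP-D3(BJ)/def2-SVP in the gas phase, and a barrier is counted from the reactant at its lowest located minimum. On this footing the step has a barrier in electronic energy above the reactant at its lowest located minimum at ωB97M-V/def2-TZVP//B3LYP-D3(BJ)/def2-SVP in the gas phase that comes to 25.6 kcal/mol. Zero-point energy enters next, and the step shows a barrier in electronic energy with zero-point energy above the reactant at its lowest located minimum at ωB97M-V/def2-TZVP//B3LYP-D3(BJ)/def2-SVP in the gas phase that comes to 24.4 kcal/mol. Going from electronic energy to electronic energy with zero-point energy at B3LYP-D3(BJ)/def2-SVP in the gas phase lowers the barrier, counted from the reactant at its lowest located minimum, by 1.3 kcal/mol. The next kind of energy gives a barrier in enthalpy above the reactant at its lowest located minimum at ωB97M-V/def2-TZVP//B3LYP-D3(BJ)/def2-SVP in the gas phase that comes to 24.1 kcal/mol. Going from electronic energy to enthalpy at B3LYP-D3(BJ)/def2-SVP in the gas phase lowers the barrier, counted from the reactant at its lowest located minimum, by 1.5 kcal/mol. For free energy the step has a barrier in free energy (harmonic, 1 atm) above the reactant at its lowest located minimum at ωB97M-V/def2-TZVP//B3LYP-D3(BJ)/def2-SVP in the gas phase that comes to 25.4 kcal/mol, and going from electronic energy to free energy (harmonic, 1 atm) at B3LYP-D3(BJ)/def2-SVP in the gas phase moves the barrier, counted from the reactant at its lowest located minimum, by 0.2 kcal/mol, which counts as about the same. The treatment of low modes after Grimme gives each vibration an entropy between that of a harmonic oscillator and that of a free rotor, the nearer to the rotor the softer the vibration, while zero-point energy and enthalpy stay harmonic. With that treatment the step shows a barrier in free energy (low modes after Grimme, 1 atm) above the reactant at its lowest located minimum at ωB97M-V/def2-TZVP//B3LYP-D3(BJ)/def2-SVP in the gas phase that comes to 24.9 kcal/mol. Going from electronic energy to free energy (low modes after Grimme, 1 atm) at B3LYP-D3(BJ)/def2-SVP in the gas phase moves the barrier, counted from the reactant at its lowest located minimum, by 0.8 kcal/mol, which counts as about the same. The standard state is the next term to turn to, and the harmonic treatment then carries a barrier in free energy (harmonic, 1 M) above the reactant at its lowest located minimum at ωB97M-V/def2-TZVP//B3LYP-D3(BJ)/def2-SVP in the gas phase that comes to 25.4 kcal/mol. The treatment after Grimme, in the same standard state, carries a barrier in free energy (low modes after Grimme, 1 M) above the reactant at its lowest located minimum at ωB97M-V/def2-TZVP//B3LYP-D3(BJ)/def2-SVP in the gas phase that comes to 24.9 kcal/mol. The drawing has one reacting molecule, so no separated partners enter the count. The minimum at the reactant end of the path is a starting point of its own, and from it the step has a barrier in electronic energy above the minimum at the reactant end of the path at ωB97M-V/def2-TZVP//B3LYP-D3(BJ)/def2-SVP in the gas phase that comes to 25.6 kcal/mol.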